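`CC(C)[C:1]#[N+:3][O-:5].C/[CH:4]=[CH:2]/C>>CC(C)[C:1]1=[N:3][O:5][C@H:2](C)[C@H:4]1C`

`CC(C)[C:1]#[N+:3][O-:5].C/[CH:4]=[CH:2]/C(F)(F)F>>CC(C)[C:1]1=[N:3][O:5][C@@H:2](C(F)(F)F)[C@@H:4]1C`

The two reactions shown share their class: either one, taken from left to right as drawn, is a 1,3-dipolar cycloaddition of a nitrile oxide to an alkene.

Both members start from one and the same nitrile oxide, whose carbon C1 carries an isopropyl group and is joined by a triple bond to N3, with N3 formally positive and O5, bonded to N3, formally negative. C4 of the alkene carries a methyl group in either member. On the left-hand side of each reaction stand two separate molecules, this nitrile oxide and the alkene. On the right-hand side stands one neutral molecule with a five-membered ring, whose atoms in order are C1, N3, O5, C2 and C4. For both reactions alike, two bonds are new on the right: C1-C4 forms, and O5-C2 forms. The double bond C4-C2 drops to a single bond, the triple bond C1-N3 drops to a double bond, and the formal charges on N3 and O5 are gone. One group is changed: C2 carries a methyl group in the methyl member and a trifluoromethyl group in the trifluoromethyl member. That group stands directly on C2, an atom whose bonds change, on each side: on the left on a carbon of the double bond, on the right on the ring carbon bonded to O5.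

Reactants and products keep their gas-phase structures, and the solvent model is applied to these in a single-point calculation; only the medium changes; the reaction energies stay electronic and at B3LYP-D3(BJ)/def2-SVP; right-hand side less left-hand side, taken between the separate, relaxed molecules of the two sides: that is either member's reaction energy; reaction energies are ranked with their signs, the more negative being the lower, and not ranked at 1.0 kcal/mol or less apart.

Taken in the gas phase, the reaction energy is -43.2 kcal/mol in the methyl member's case and -42.1 kcal/mol in the trifluoromethyl member's, so that the methyl member lies 1.1 kcal/mol lower.

The methyl member's reaction energy in a conductor-like polarizable continuum model of toluene amounts to -43.3 kcal/mol, the trifluoromethyl member's to -41.8 kcal/mol; the difference comes to 1.5 kcal/mol, and the lower value belongs to the methyl member.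

The difference, the trifluoromethyl member's reaction energy less the methyl member's, is itself a reaction energy: that of a formal exchange, the trifluoromethyl member's reaction run forwards and the methyl member's run backwards.

From the gas phase to the conductor-like model of toluene, -0.1 kcal/mol is the shift of the methyl member's reaction energy and +0.3 kcal/mol that of the trifluoromethyl member's; the difference was +1.1 kcal/mol and becomes +1.5 kcal/mol: a change of 0.4 kcal/mol.

In this class, where 865 pairs of 961 reactions are counted, the median shift of a reaction energy is 0.4 kcal/mol in size, the median change of a difference 0.3 kcal/mol; eight in ten differences change by 0.7 kcal/mol or less; a lower member can be named in the gas phase in 624 pairs: in the conductor-like model of toluene the same member is lower in 589, the other in none, and the call is too close in 35; this pair was itself counted.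

For one more pair from the class, take the difference as it stands in the gas phase and use that value in the conductor-like model of toluene: eight pairs out of ten stay within 0.7 kcal/mol; of the 624 ranked pairs the ranking survives in 589; for a single reaction energy the median shift is 0.4 kcal/mol, above the difference's 0.3 kcal/mol yet under two times that; what is measured is the change of medium, not the error of the continuum model.

This pair's own difference changes by 0.4 kcal/mol between the two settings, within the rule's 0.7 kcal/mol; and the methyl member keeps the lower reaction energy from the gas phase to the conductor-like model of toluene.

How often such an estimate holds was counted on some computed cases of the class; for further cases it may hold less often.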